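`CN([N:7]=[O:5])[O:6][C:9](N)=O`

Two bonds have to be dealt with: C9-N7 forms and C9-O6 breaks. In the starting molecule `CN([N:7]=[O:5])[O:6][C:9](N)=O` the carbamoyl carbon C9 hangs on the oxygen O6, and the nitroso nitrogen N7 is a neighbour across the central nitrogen. In `CN([N+:7](=[O:5])[C:9](N)=O)[O-:6]` that carbon is attached to N7, which now carries a formal positive charge, while O6 is left with a formal negative one. The reacting atoms close a ring of four at the transition state.

What has to be known to say how long this shift takes? The height of the barrier, and what kind of height it is. On the convention: barriers are counted from the minimum at the reactant end of the path; unless something else is named they are given in free energy (low modes after Grimme, 1 M), in the gas phase, at ωB97M-V/def2-TZVP//B3LYP-D3(BJ)/def2-SVP. For the shift of C9 the calculation finds a 40.9 kcal/mol barrier in free energy (low modes after Grimme, 1 M) above the minimum at the reactant end of the path at ωB97M-V/def2-TZVP//B3LYP-D3(BJ)/def2-SVP in the gas phase.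

How does a barrier become a time? A rate constant here is what transition state theory gives for a free-energy barrier at one stated temperature, for the gas phase. A half-life is the time after which half of the starting molecules are left at that rate constant. The theory returns an Eyring rate constant of 1.1 x 10^-10 s-1 at 393 K (120 °C), from the free energy (low modes after Grimme, 1 M) barrier carried to that temperature. That rate constant yields a half-life of 204.7 y at 393 K (120 °C), from the free energy (low modes after Grimme, 1 M) barrier carried to that temperature. Such a time is longer than a working life.

How firmly do these figures stand? None of these times is sharper than the barrier behind it, and a barrier at this level may be off by 3 to 5 kcal/mol, which at room temperature is a factor of about 160 to 4,600 in rate.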